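The bonds to be made in `C/[N:1]=[N+:8](\C)[N-:2]C.C[Se][CH:5]=[CH2:7]>>C[Se][C@H:5]1[N:2](C)[N:8](C)[N:1](C)[CH2:7]1` are N1-C7 and N2-C5. As drawn, from left to right, this step is a 1,3-dipolar cycloaddition of an azimine to an alkene. The azimine is a chain of three nitrogens, N1, N8 and N2, and each of the three carries a methyl group. N8, the middle atom, bears the formal positive charge, N2 bears the formal negative charge, and N1 is joined to N8 by the drawn double bond. The alkene has two carbons: C5 carries one hydrogen and a methylseleno group, and C7 is a methylene end. The new N1-C7 bond joins the doubly bonded end of the nitrogen chain to that methylene end, and the new N2-C5 bond joins the negatively charged nitrogen to the carbon bearing selenium. N1-N8 drops to a single bond, and C7-C5 drops to a single bond. The product carries no formal charges: it is a saturated five-membered ring running C5, N2, N8, N1, C7. C5 is a stereocentre in the product as drawn. Barriers are heights above the separated molecules; barriers are told in electronic energy, at B3LYP-D3(BJ)/def2-SVP; the geometries are those optimised in the gas phase, and a solvent model enters by single-point energies on them. The transition state computed for this step is the exo one. This step's barrier is 19.2 kcal/mol in the gas phase and 20.3 kcal/mol in a conductor-like polarizable continuum model of acetonitrile: a change of +1.1 kcal/mol. With 203 steps of this class counted, the shift of the barrier has +4.1 kcal/mol as its median and +1.7 kcal/mol to +6.3 kcal/mol as the span of eight in ten; this step, itself counted, lies below that span. With a further step of the class in view, add 4.1 kcal/mol to the value in the gas phase, and the result estimates that step's barrier in the conductor-like model of acetonitrile, plus or minus 2.4 kcal/mol (so far does the span reach from its median); the margin tells how well the one medium's barrier can stand in for the other's, nothing on the continuum model's accuracy; at 2.4 kcal/mol the margin is over half of the median's 4.1 kcal/mol: the rule says which way the barrier shifts rather than how far. Worked through for this step, 19.2 kcal/mol plus 4.1 kcal/mol equals 23.3 kcal/mol; the barrier computed in the conductor-like model of acetonitrile is 20.3 kcal/mol, so that 3.0 kcal/mol lies between the two, outside the margin; without the 4.1 kcal/mol of the rule the gap is 1.1 kcal/mol, the smaller of the two: here the 4.1 kcal/mol takes the estimate further off.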